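I start with what the forecaster could see. It had the drawn structures, the list of bonds that change, the method and the medium. It had no number from the calculation.

The ring is `C[CH:4]1[NH:3][CH2:8][CH:6](N)[CH2:1]1`. It has five members: C4, N3, C8, C6 and C1. C4 carries a methyl group. C6 carries an amino group. The products are `C[CH-:4][NH+:3]=[CH2:8]` and `N[CH:6]=[CH2:1]`. I read off what must happen. C4-C1 breaks. C6-C8 breaks. C4, N3 and C8 leave as one fragment, drawn with a negative formal charge on C4 and a positive one on N3. C6 and C1 leave as the other fragment. C6-C1 rises to a double bond, and so does N3-C8. No atom passes from one fragment to the other.

Now the forecast. The forecaster reasoned that the charged three-atom fragment would be a costly species in the gas phase. It reasoned that the ring opening should therefore carry that cost in its barrier. The forecaster thought the methyl group on C4 and the amino group on C6 would bring the barrier down somewhat. The forecaster argued that the top of the path would be reached only when the fragments are almost made, so it expected a late transition state. Both breaking bonds should then be stretched. The forecaster reasoned that the amino group would hold back the cleavage at C6, so it expected C4-C1 to be the longer of the two.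

I turn to the geometry. In the ring the calculation gives C4-C1 at 1.56 Å at the reactant end of the path and C6-C8 at 1.55 Å. At the saddle point it gives C4-C1 at 2.42 Å and C6-C8 at 2.46 Å at the transition state.

How far have the bonds gone? A convention is needed here: charges are IAO charges and bond orders are Wiberg bond orders in the IAO basis, at B3LYP-D3(BJ)/def2-SVP. The calculation gives a C4-C1 bond order of 0.27 at the transition state and a C6-C8 bond order of 0.27. By this count, on average the two breaking bonds stand at 72% of their change in bond order. The fragments show up in a C4-N3 bond order of 1.34 and a C6-C1 bond order of 1.59. As for the course of the path, the path runs in one stage, and along the path C6-C8 and C4-C1 change together.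

Now I need the energies. One more convention: energies are given in electronic energy at M06-2X/def2-TZVP//B3LYP-D3(BJ)/def2-SVP in the gas phase, unless something else is named, and a barrier is counted from the minimum at the reactant end of the path. The calculation gives a 69.7 kcal/mol barrier in electronic energy above the minimum at the reactant end of the path at M06-2X/def2-TZVP//B3LYP-D3(BJ)/def2-SVP in the gas phase. For the whole step it gives a reaction energy of 60.9 kcal/mol in electronic energy between the minima at the two ends of the path at M06-2X/def2-TZVP//B3LYP-D3(BJ)/def2-SVP in the gas phase.

I go through the verdicts one at a time. On the position of the transition state: the blind forecast that the transition state would be late holds: this is a late transition state. On the bond next to the methyl-bearing carbon: the blind forecast of 2.30 Å for C4-C1 at the transition state came out 0.12 Å too short, which counts as a hit. On the bond next to the amino-bearing carbon: the forecast of 2.15 Å for C6-C8 came out 0.31 Å too short. On the height of the barrier: the blind forecast of 55.0 kcal/mol for the barrier in electronic energy above the minimum at the reactant end of the path at M06-2X/def2-TZVP//B3LYP-D3(BJ)/def2-SVP in the gas phase came out 14.7 kcal/mol too low.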